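`CC(=O)c1ccc([C@H:3]2[CH:1]=[CH:2][CH2:5][S@@:4](=O)[O:9]2)cc1`

C3 carries one hydrogen, the ring oxygen O9, the alkene carbon C1 and a benzene ring with an acetyl group at the position across from C3. C5 is a methylene joined to S4 and to the alkene carbon C2. S4 holds an extra double-bonded oxygen as well as O9. The ring counts six atoms: C3, C1, C2, C5, S4 and O9.

The step as drawn runs like this: `CC(=O)c1ccc([C@H:3]2[CH:1]=[CH:2][CH2:5][S@@:4](=O)[O:9]2)cc1>>CC(=O)c1ccc(/[CH:3]=[CH:1]/[CH:2]=[CH2:5])cc1.O=[S:4]=[O:9]`. The step drawn here, read from left to right, is a retro-hetero-Diels-Alder loss of sulfur dioxide from a sultine to a diene.

Read bond by bond, C5-S4 and C3-O9 break. C2-C1 drops to a single bond, C5-C2 and C1-C3 each rise to a double bond, and O9-S4 rises to a double bond. The benzene ring with its acetyl group stays on C3 of the diene, and S4 leaves with both its oxygens.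

How high is the barrier, what is the reaction energy, and how far do those numbers differ from one level of theory to another? The saddle point and the minima on both sides were optimised at B3LYP-D3(BJ)/def2-SVP, and every other level here is a single point on those geometries. At the saddle point the reacting atoms form a ring of six atoms, endo in shape.

Energies are given in electronic energy at B3LYP-D3(BJ)/def2-SVP in the gas phase, unless something else is named, and a barrier is counted from the reactant at its lowest located minimum. For this sultine the calculation has a barrier in electronic energy above the reactant at its lowest located minimum at B3LYP-D3(BJ)/def2-SVP in the gas phase that comes to 16.6 kcal/mol. Across the whole step there is a reaction energy of 9.8 kcal/mol in electronic energy between the separate, relaxed molecules of the two sides at B3LYP-D3(BJ)/def2-SVP in the gas phase.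

Now the single points, one level at a time, and the names set the order: one functional after another, one basis set after another.

The opening single point brings a barrier in electronic energy above the reactant at its lowest located minimum at B3LYP/def2-SVP//B3LYP-D3(BJ)/def2-SVP in the gas phase that comes to 16.5 kcal/mol. The whole step comes with a reaction energy of 1.4 kcal/mol in electronic energy between the separate, relaxed molecules of the two sides at B3LYP/def2-SVP//B3LYP-D3(BJ)/def2-SVP in the gas phase. In electronic energy in the gas phase, the change from B3LYP-D3(BJ)/def2-SVP to B3LYP/def2-SVP//B3LYP-D3(BJ)/def2-SVP moves the barrier, counted from the reactant at its lowest located minimum, by 0.1 kcal/mol, which counts as about the same.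

The next level swaps the basis set and keeps the rest of the name. This single point has a barrier in electronic energy above the reactant at its lowest located minimum at B3LYP-D3(BJ)/6-31G(d)//B3LYP-D3(BJ)/def2-SVP in the gas phase that comes to 14.7 kcal/mol. Its partner for the whole step is a reaction energy of 8.2 kcal/mol in electronic energy between the separate, relaxed molecules of the two sides at B3LYP-D3(BJ)/6-31G(d)//B3LYP-D3(BJ)/def2-SVP in the gas phase. In electronic energy in the gas phase, the change from B3LYP-D3(BJ)/def2-SVP to B3LYP-D3(BJ)/6-31G(d)//B3LYP-D3(BJ)/def2-SVP lowers the barrier, counted from the reactant at its lowest located minimum, by 1.8 kcal/mol.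

A different functional comes next, taken with two basis sets. The saddle point now carries a barrier in electronic energy above the reactant at its lowest located minimum at ωB97X-D/def2-SVP//B3LYP-D3(BJ)/def2-SVP in the gas phase that comes to 24.1 kcal/mol. Beside it stands a reaction energy of 12.7 kcal/mol in electronic energy between the separate, relaxed molecules of the two sides at ωB97X-D/def2-SVP//B3LYP-D3(BJ)/def2-SVP in the gas phase. In electronic energy in the gas phase, the change from B3LYP-D3(BJ)/def2-SVP to ωB97X-D/def2-SVP//B3LYP-D3(BJ)/def2-SVP raises the barrier, counted from the reactant at its lowest located minimum, by 7.5 kcal/mol.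

With the other basis set, the saddle point carries a barrier in electronic energy above the reactant at its lowest located minimum at ωB97X-D/def2-TZVP//B3LYP-D3(BJ)/def2-SVP in the gas phase that comes to 18.7 kcal/mol. For the whole step there is a reaction energy of 1.9 kcal/mol in electronic energy between the separate, relaxed molecules of the two sides at ωB97X-D/def2-TZVP//B3LYP-D3(BJ)/def2-SVP in the gas phase. In electronic energy in the gas phase, the change from B3LYP-D3(BJ)/def2-SVP to ωB97X-D/def2-TZVP//B3LYP-D3(BJ)/def2-SVP raises the barrier, counted from the reactant at its lowest located minimum, by 2.1 kcal/mol.

One level remains, a further functional on that same basis set. Here the sultine faces a barrier in electronic energy above the reactant at its lowest located minimum at ωB97M-V/def2-TZVP//B3LYP-D3(BJ)/def2-SVP in the gas phase that comes to 20.0 kcal/mol. The whole step comes with a reaction energy of 5.3 kcal/mol in electronic energy between the separate, relaxed molecules of the two sides at ωB97M-V/def2-TZVP//B3LYP-D3(BJ)/def2-SVP in the gas phase. In electronic energy in the gas phase, the change from B3LYP-D3(BJ)/def2-SVP to ωB97M-V/def2-TZVP//B3LYP-D3(BJ)/def2-SVP raises the barrier, counted from the reactant at its lowest located minimum, by 3.5 kcal/mol.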